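Student: How close can somebody come to the barrier and the transition state of this fragmentation who has only the drawn structures to go on?

Let us begin with what the forecaster could see. It had the reactant `C=CC(C)(N)C(N)N` and the three products `C=C=C(C)N`, `[H]/N=C\N` and `[H][H]`. It was told which bonds change, and at which level and in which medium the answer was wanted. It had no energy, no length and no bond order from any calculation.

The labelled reaction is `C=[CH:8][C:6](C)(N)[CH:2](N)[NH2:3]>>C=[C:8]=[C:6](C)N.[H]/[N:3]=[CH:2]\N.[H][H]`. Read it slowly. H8 sits on the vinylic carbon C8, and C8 is bonded to C6, a carbon that also bears a methyl group and an amino group. C6 is joined to C2, which carries two amino groups, one of them N3 with its hydrogen H3. In the step, C8-H8 breaks, N3-H3 breaks and C6-C2 breaks, while H3-H8 forms. C6-C8 rises to a double bond, giving the allene, and C2-N3 rises to a double bond, giving the imine. The reacting atoms H8, C8, C6, C2, N3 and H3 form a ring of six atoms at the transition state.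

Now the reasoning from the structures alone. The forecaster reasoned that a hydrogen leaving a vinylic carbon is costly, since that bond is strong. It reasoned that turning the alkene into a cumulated double bond adds to the cost. The forecaster thought the amino groups on C6 and C2 would give only limited help to the carbons that become unsaturated. It argued that the bond between the two hydrogens should form only at an advanced point, and that the two hydrogens would have to meet with poor orbital alignment. From this the forecaster concluded that the barrier should be that of an unassisted thermal loss of dihydrogen. The same argument led it to expect a late transition state. For the lengths, the forecaster expected the bond from C8 to H8 to be stretched beyond its normal value. It expected the bond from N3 to H3 to be elongated too but somewhat less, since the forecaster judged the amine hydrogen to be the more acidic and more easily moved partner.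

With that written down, we can turn to the optimised structures, starting with geometry. The vinylic bond starts with C8-H8 at 1.10 Å at the reactant end of the path. At the saddle point the calculation finds C8-H8 at 1.48 Å at the transition state. On this length, the forecast of 1.50 Å for C8-H8 was 0.02 Å too long, which counts as a hit.

The amine bond begins with N3-H3 at 1.02 Å at the reactant end of the path, and the saddle point has N3-H3 at 1.37 Å at the transition state. The forecast of 1.35 Å for N3-H3 was 0.02 Å too short, which counts as a hit.

The other two bonds of the ring complete the geometry: the saddle point shows C6-C2 at 2.98 Å and H3-H8 at 0.98 Å. The vibration that carries the molecule across has a single imaginary frequency of 1326i cm-1. In it, H3-H8 makes up 40% of the stretching of the four forming and breaking bonds in the imaginary mode, and C6-C2 makes up 0% of the stretching of the four forming and breaking bonds in the imaginary mode.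

How far has each bond come at that point? A word on terms is needed here: by bond order is meant the Wiberg bond order in the IAO basis, by charge the IAO charge, at B3LYP-D3(BJ)/def2-SVP. For the carbon-carbon bond, C6-C2 has covered 90% of the way to its product bond order at the transition state. For the two bonds to hydrogen that are given up, C8-H8 has covered 59% of the way to its product bond order, and N3-H3 has covered 58% of the way to its product bond order. For the new bond, H3-H8 has covered 45% of the way to its product bond order. Over the whole ring, on average the four forming and breaking bonds stand at 63% of their change in bond order. As to where the saddle point lies, the blind forecast that the transition state would be late holds: the saddle point is late.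

Last comes the energy, and here too a convention is stated once: energies are given in electronic energy at ωB97M-V/def2-TZVP//B3LYP-D3(BJ)/def2-SVP in the gas phase, unless something else is named, and a barrier is counted from the minimum at the reactant end of the path. The step has a reaction energy in electronic energy between the minima at the two ends of the path at ωB97M-V/def2-TZVP//B3LYP-D3(BJ)/def2-SVP in the gas phase that comes to 45.1 kcal/mol. The climb to the saddle point comes out as a barrier in electronic energy above the minimum at the reactant end of the path at ωB97M-V/def2-TZVP//B3LYP-D3(BJ)/def2-SVP in the gas phase that comes to 95.2 kcal/mol. Regarding that height, the blind forecast of 58.0 kcal/mol for the barrier in electronic energy above the minimum at the reactant end of the path at ωB97M-V/def2-TZVP//B3LYP-D3(BJ)/def2-SVP in the gas phase was 37.2 kcal/mol too low.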